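`O=[N+]([O-])c1ccc([C:6]#[N+:7][CH2-:8])cc1.[CH:1]#[CH:2]`

C6 of `O=[N+]([O-])c1ccc([C:6]#[N+:7][CH2-:8])cc1` carries a phenyl ring with a nitro group para to it and is triply bonded to N7, which bears the formal positive charge; C8, bonded to N7, is a methylene end bearing the formal negative charge. C1 and C2 of `[CH:1]#[CH:2]` carry one hydrogen each. The drawn product is `O=[N+]([O-])c1ccc([C:6]2=[N:7][CH2:8][CH:2]=[CH:1]2)cc1`.

The step drawn here, read from left to right, is a 1,3-dipolar cycloaddition of a nitrile ylide to an alkyne.

Which new bonds does the drawing call for? C6-C1 forms at the end of the ylide that carries the phenyl ring, and C8-C2 forms at the methylene end. Each carbon of the alkyne takes one partner from the ylide.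

What do the multiple bonds look like in the product? C1-C2 is drawn triple in the alkyne and double in the product. The carbon-nitrogen triple bond at C6 is a double bond in the product.

What closes, and what is left of the formal charges? The five atoms C6, N7, C8, C2 and C1 make up a ring in the product. N7 and C8 bear no formal charge there.

Every barrier is taken from the separated molecules; all barriers rest on electronic energies from B3LYP-D3(BJ)/def2-SVP; every structure stays as optimised in the gas phase; a solvent model changes the energy alone. In the gas phase this step's barrier is 4.6 kcal/mol; in a conductor-like polarizable continuum model of toluene it is 5.6 kcal/mol; the shift with the change of medium is +1.0 kcal/mol. Among the steps counted for the class, 305 in all, this change of medium moves the barrier by +1.0 kcal/mol in the median; +0.6 kcal/mol to +1.4 kcal/mol covers eight of ten steps; this step is one of the counted; it lies within that span. As for a further step of this class, the estimate of the barrier in the conductor-like model of toluene is the value in the gas phase plus 1.0 kcal/mol, the margin being 0.4 kcal/mol, the span's greatest distance from the median; the margin is on the shift alone, not on how true the continuum model is. Put to this step, the rule gives 4.6 kcal/mol plus 1.0 kcal/mol, or 5.6 kcal/mol: to the tenth the barrier computed in the conductor-like model of toluene; had nothing been added, 1.0 kcal/mol would lie between the two.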